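Bonds to make and break in `CC(C)(C)[C:9](=[O:5])[N-:6][N+:2]#[C:7]c1ccc(F)cc1>>CC(C)(C)[c:9]1[o:5][c:7](-c2ccc(F)cc2)[n:2][n:6]1`: C7-O5 forms, and nothing is drawn as breaking. The rest is rearrangement within the chain. C9-O5 drops to a single bond and N6-C9 gains double-bond character. C7-N2 is drawn triple on the left and double in the ring on the right. C9 carries the tert-butyl group and C7 the fluorophenyl group. N6 bears the formal minus charge and N2 the formal plus, and the right-hand side has no formal charges. The chain runs O5, C9, N6, N2, C7, so joining its ends closes a ring. The product carries a five-membered ring.

The step drawn here, read from left to right, is a ring closure of an N-acyl nitrile imine to a 1,3,4-oxadiazole.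

Open questions: how high is the barrier of this closure? How far does that number move from one kind of energy to the next, and how far from one level to the next?

Convention for everything below: the level is ωB97M-V/def2-TZVP//B3LYP-D3(BJ)/def2-SVP in the gas phase, the energies are given in electronic energy and a barrier is counted from the reactant at its lowest located minimum, unless something else is named. The calculation gives a barrier of 4.9 kcal/mol at ωB97M-V/def2-TZVP//B3LYP-D3(BJ)/def2-SVP in the gas phase, in electronic energy, above the reactant at its lowest located minimum.

Now the kinds of energy, one at a time. Zero-point energy comes in next, with a barrier of 4.5 kcal/mol at ωB97M-V/def2-TZVP//B3LYP-D3(BJ)/def2-SVP in the gas phase, in electronic energy with zero-point energy, above the reactant at its lowest located minimum. Enthalpy brings a barrier of 3.9 kcal/mol at ωB97M-V/def2-TZVP//B3LYP-D3(BJ)/def2-SVP in the gas phase, in enthalpy, above the reactant at its lowest located minimum. The harmonic treatment of free energy comes out at a barrier of 5.5 kcal/mol at ωB97M-V/def2-TZVP//B3LYP-D3(BJ)/def2-SVP in the gas phase, in free energy (harmonic, 1 atm), above the reactant at its lowest located minimum. Turning to the other standard state, I get a barrier of 5.5 kcal/mol at ωB97M-V/def2-TZVP//B3LYP-D3(BJ)/def2-SVP in the gas phase, in free energy (harmonic, 1 M), above the reactant at its lowest located minimum.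

Note to self on low modes after Grimme: each vibration's entropy lies between that of a harmonic oscillator and that of a free rotor, the softer the vibration the closer to the rotor, while zero-point energy and enthalpy stay harmonic. That treatment yields a barrier of 5.2 kcal/mol at ωB97M-V/def2-TZVP//B3LYP-D3(BJ)/def2-SVP in the gas phase, in free energy (low modes after Grimme, 1 atm), above the reactant at its lowest located minimum. Its partner in the other standard state is a barrier of 5.2 kcal/mol at ωB97M-V/def2-TZVP//B3LYP-D3(BJ)/def2-SVP in the gas phase, in free energy (low modes after Grimme, 1 M), above the reactant at its lowest located minimum.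

Next, the same geometries under other levels. On the geometries optimised at B3LYP-D3(BJ)/def2-SVP, the saddle point's and those of the minima on both sides, the barrier in electronic energy above the reactant at its lowest located minimum in the gas phase comes to 6.3 kcal/mol at B3LYP-D3(BJ)/def2-SVP, 7.6 kcal/mol at M06-2X/6-311+G(d,p), 6.7 kcal/mol at M06-2X/6-31G(d), 6.8 kcal/mol at ωB97X-D/def2-SVP and 4.9 kcal/mol at ωB97M-V/def2-TZVP. Each can also be set against the level of the geometry itself. For the first pair, in electronic energy in the gas phase, the change from B3LYP-D3(BJ)/def2-SVP to M06-2X/6-311+G(d,p)//B3LYP-D3(BJ)/def2-SVP raises the barrier, counted from the reactant at its lowest located minimum, by 1.3 kcal/mol. For the second pair, in electronic energy in the gas phase, the change from B3LYP-D3(BJ)/def2-SVP to M06-2X/6-31G(d)//B3LYP-D3(BJ)/def2-SVP moves the barrier, counted from the reactant at its lowest located minimum, by 0.4 kcal/mol: the two values count as about the same. For the third pair, in electronic energy in the gas phase, the change from B3LYP-D3(BJ)/def2-SVP to ωB97X-D/def2-SVP//B3LYP-D3(BJ)/def2-SVP moves the barrier, counted from the reactant at its lowest located minimum, by 0.5 kcal/mol: the two values count as about the same.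

Where does the step lead? The closure has a -33.1 kcal/mol reaction energy at B3LYP-D3(BJ)/def2-SVP in the gas phase, in electronic energy, between the minima at the two ends of the path. It also has a -42.8 kcal/mol reaction energy at ωB97M-V/def2-TZVP//B3LYP-D3(BJ)/def2-SVP in the gas phase, in electronic energy, between the minima at the two ends of the path.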